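Student: When these two molecules close a ring, where on the way does the energy peak, and do the two new bonds arrive as a pair or one by one?

Tutor: Let us begin where nothing has changed yet, with the two partners side by side. One is `Br[C:3]#[N+:8][O-:1]`. It is a chain of four atoms: bromine on C3, C3 triply bonded to N8, and N8 singly bonded to O1. As drawn, N8 carries a positive formal charge and O1 a negative one. The other partner is `CN(C)/[CH:4]=[CH:2]/C=O`. Its reacting part is the double bond C2-C4. C4 bears the dimethylamino group, and C2 bears the aldehyde group.

Now look at the product, `CN(C)[C@@H:4]1[O:1][N:8]=[C:3](Br)[C@H:2]1C=O`. It holds a ring of five atoms: C4, O1, N8, C3 and C2. Two bonds form to close it. C3-C2 forms between the carbon that carries bromine and the carbon that carries the aldehyde group. O1-C4 forms between the oxygen and the carbon that carries the dimethylamino group. Inside the ring, C2-C4 drops to a single bond, and the triple bond C3-N8 is drawn as a double bond in the product. The formal charges on N8 and O1 are gone.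

The drawings leave your questions open. Where does the transition state lie? How high is it? Which of the two new bonds changes when?

Two conventions before we walk along. On energies: unless something else is named, an energy here is an electronic energy at B3LYP-D3(BJ)/def2-SVP in the gas phase, and a barrier is counted from the complex of the two partners. On the electronic measures: the charges are IAO charges and the bond orders are of Wiberg's kind, in the IAO basis.

At the transition state the reacting atoms form a ring of five atoms, and the things to watch there are the two gaps that have to close, one between carbons and one between oxygen and carbon. As for its place, the transition state lies at 22% of the stretch of the path in which the bonds change. In the calculation, at 22% of the stretch of the path in which the bonds change the electronic energy at B3LYP-D3(BJ)/def2-SVP in the gas phase is 12.2 kcal/mol above the complex of the two partners, with C3-C2 at 2.22 Å (bond order 0.27), O1-C4 at 2.60 Å (0.12). The step has a barrier in electronic energy above the complex of the two partners at B3LYP-D3(BJ)/def2-SVP in the gas phase that comes to 12.2 kcal/mol. A second energy evaluation on the same geometry yields a barrier in electronic energy above the complex of the two partners at ωB97M-V/def2-TZVP//B3LYP-D3(BJ)/def2-SVP in the gas phase that comes to 15.6 kcal/mol.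

Next, move toward the product end and ask the same things again. How long are the two contacts now, what are their bond orders, and where does the energy stand relative to the complex? Further on, at 77% of the stretch of the path in which the bonds change the electronic energy at B3LYP-D3(BJ)/def2-SVP in the gas phase is 14.0 kcal/mol below the complex of the two partners, with C3-C2 at 1.56 Å (bond order 0.92), O1-C4 at 1.97 Å (0.50).

Set the two distances and the two bond orders of this point beside those of the point before, and read for yourself what each contact has done in between. That leaves your question about the sequence, and the computed path settles it: along the path C3-C2 changes before O1-C4.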